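`C[C:9]#[N+:6][CH-:2]/[C:3](C1CCC1)=[N:1]/C`

A methyl group on C9, a cyclobutyl ring on C3 and a second methyl group on N1 are the substituents at the reacting atoms of the reaction as drawn, `C[C:9]#[N+:6][CH-:2]/[C:3](C1CCC1)=[N:1]/C>>C[c:9]1[n:6][cH:2][c:3](C2CCC2)[n:1]1C`. As drawn, from left to right, this step is a ring closure of a C-imidoyl nitrile ylide to an imidazole.

In the reactant the atoms C9, N6, C2, C3 and N1 make up an open chain, and each end of that chain carries a methyl group. C9 is joined to N6 by a triple bond, and N6 bears the formal positive charge. C2 stands between N6 and C3; it has one hydrogen and bears the formal negative charge. C3 is bonded to C2 and to the cyclobutyl ring, and it is joined to N1 by a double bond. N1 has no formal charge. The two formal charges are opposite, and the molecule as a whole is neutral.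

One bond forms in this step: C9-N1, between the two ends of the chain. No bond breaks. C3-N1 drops to a single bond. C2-C3 rises to a double bond. C9-N6 drops from a triple bond to a double bond. No bond to the cyclobutyl ring or to either methyl group changes.

The product has a new five-membered ring, closed by C9-N1, and it has no formal charges. C9 now bears its methyl group between the two ring nitrogens, N1 has three bonds to carbon, and N6 bears no substituent. C2 keeps its hydrogen, and C3 keeps the cyclobutyl ring.

Electronic energies in the gas phase, barriers from the reactant at its lowest located minimum; both levels on geometries from B3LYP-D3(BJ)/def2-SVP. 2.3 kcal/mol at M06-2X/def2-TZVP, 0.9 kcal/mol at ωB97M-V/def2-TZVP: this step's barrier moves by -1.4 kcal/mol between the two. Its class, 42 steps computed alike, has a median of -1.4 kcal/mol for that change, with eight of ten from -1.8 kcal/mol to +0.9 kcal/mol: this step lies inside that span. A next step of this class computed alike: its barrier at M06-2X/def2-TZVP plus the class's median, give or take 2.3 kcal/mol, is what to expect at ωB97M-V/def2-TZVP: it held in eight of ten or more of these steps. On this step itself 2.3 kcal/mol with the median added gives 0.9 kcal/mol, 0.0 kcal/mol from the 0.9 kcal/mol at ωB97M-V/def2-TZVP: within that allowance; without the median added the miss is 1.4 kcal/mol; this step is itself among the 42 steps counted.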